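The reactant `[CH2:2]=[CH:6][C@@H:4]([O:3][C:9]#[N:8])c1ccccn1` carries three groups on the stereocentre C4: a pyridyl ring attached through the carbon next to its nitrogen, a vinyl group made of C6 and C2, and a cyanate group bound through O3. In the cyanate, O3 is joined to C9, and C9 holds a triple bond to the terminal nitrogen N8. The product `O=C=NC/C=C\c1ccccn1` has the nitrogen on the former vinyl terminus and a carbon-carbon double bond next to the pyridyl ring. Reading the labelled equation `c1ccc([C@@H:4]([CH:6]=[CH2:2])[O:3][C:9]#[N:8])nc1>>c1ccc(/[CH:4]=[CH:6]\[CH2:2][N:8]=[C:9]=[O:3])nc1` atom by atom gives the bookkeeping. N8-C2 forms, and O3-C4 breaks. C4-C6 rises to a double bond, while C6-C2 drops to a single bond. Within the heteroatom unit, C9-O3 rises to a double bond, and the triple bond N8-C9 is drawn as a double bond in the isocyanate. The atoms C2, C6, C4, O3, C9 and N8 are all involved, and at the saddle point the reacting atoms form a ring of six atoms. All of this happens in one computed step, and the saddle point and the minima on both sides were optimised at B3LYP-D3(BJ)/def2-SVP. How high is the barrier of this shift, how much energy separates the isocyanate from the cyanate, and how do both numbers print when other levels are applied as single points on these geometries? A convention comes before any energy: unless something else is named, an energy here is an electronic energy at B3LYP-D3(BJ)/def2-SVP in the gas phase, and a barrier is counted from the reactant at its lowest located minimum. At the geometry's own level the optimised structures yield an 11.7 kcal/mol barrier in electronic energy above the reactant at its lowest located minimum at B3LYP-D3(BJ)/def2-SVP in the gas phase. The isocyanate side is reached with a reaction energy in electronic energy between the separate, relaxed molecules of the two sides at B3LYP-D3(BJ)/def2-SVP in the gas phase that comes to -36.0 kcal/mol. The next level in the series keeps the basis set, and it gives a 13.8 kcal/mol barrier in electronic energy above the reactant at its lowest located minimum at B3LYP/def2-SVP//B3LYP-D3(BJ)/def2-SVP in the gas phase. As for the difference, in electronic energy in the gas phase, the change from B3LYP-D3(BJ)/def2-SVP to B3LYP/def2-SVP//B3LYP-D3(BJ)/def2-SVP raises the barrier, counted from the reactant at its lowest located minimum, by 2.1 kcal/mol. For the two sides of the equation the single points show a reaction energy in electronic energy between the separate, relaxed molecules of the two sides at B3LYP/def2-SVP//B3LYP-D3(BJ)/def2-SVP in the gas phase that comes to -35.1 kcal/mol. The third level yields a 14.4 kcal/mol barrier in electronic energy above the reactant at its lowest located minimum at PBE0-D3(BJ)/def2-TZVP//B3LYP-D3(BJ)/def2-SVP in the gas phase. Set against the starting value, in electronic energy in the gas phase, the change from B3LYP-D3(BJ)/def2-SVP to PBE0-D3(BJ)/def2-TZVP//B3LYP-D3(BJ)/def2-SVP raises the barrier, counted from the reactant at its lowest located minimum, by 2.7 kcal/mol. Its companion number is a reaction energy in electronic energy between the separate, relaxed molecules of the two sides at PBE0-D3(BJ)/def2-TZVP//B3LYP-D3(BJ)/def2-SVP in the gas phase that comes to -34.2 kcal/mol. The fourth level returns an 18.6 kcal/mol barrier in electronic energy above the reactant at its lowest located minimum at ωB97M-V/def2-TZVP//B3LYP-D3(BJ)/def2-SVP in the gas phase. Here in electronic energy in the gas phase, the change from B3LYP-D3(BJ)/def2-SVP to ωB97M-V/def2-TZVP//B3LYP-D3(BJ)/def2-SVP raises the barrier, counted from the reactant at its lowest located minimum, by 6.9 kcal/mol. The series closes with a reaction energy in electronic energy between the separate, relaxed molecules of the two sides at ωB97M-V/def2-TZVP//B3LYP-D3(BJ)/def2-SVP in the gas phase that comes to -29.0 kcal/mol.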